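I start with the drawing and stay with it. `C[C@:1]1(c2ccc(F)cc2)[CH2:8][CH:3]=[N:2]1>>C/[C:1](c1ccc(F)cc1)=[N:2]\[CH:3]=[CH2:8]` C1 carries a methyl group and a para-fluorophenyl ring. C1 is also bonded to N2 and to C8, and it bears no hydrogen. C8 is a methylene group. C3 bears one hydrogen and is joined to C8 and, by a double bond, to N2. The reactant has a ring of four atoms. The fluorine stands on the aromatic ring, opposite the point of attachment, and takes no part in the bond changes as drawn.

Now I compare the two sides. C8-C1 breaks, so the ring is gone. N2-C1 rises to a double bond. C3-N2 drops to a single bond. C8-C3 rises to a double bond. N2 stands between C1 and C3 on both sides. The drawing gives C1 a defined configuration in the reactant. In the product C1 has three neighbours, and that stereocentre is gone. As drawn, from left to right, this step is a four-electron ring opening of a 1-azetine.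

That settles the bonds as drawn. Three questions stay open. How high is the saddle point between these two structures? From where is that height counted? How does the figure respond to a change of method on fixed geometries?

I need a convention for energies now. What follows is electronic energy at ωB97M-V/def2-TZVP on geometries from B3LYP-D3(BJ)/def2-SVP in the gas phase, with each barrier counted from the reactant at its lowest located minimum, wherever nothing else is named. For the break of C8-C1, the calculation finds a 34.9 kcal/mol barrier at ωB97M-V/def2-TZVP//B3LYP-D3(BJ)/def2-SVP in the gas phase, in electronic energy, above the reactant at its lowest located minimum.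

Next, the starting point. One molecule goes in and one comes out, so I have one species at the start. The minimum at the reactant end of the path is a starting point of its own. That count comes to a 34.9 kcal/mol barrier at ωB97M-V/def2-TZVP//B3LYP-D3(BJ)/def2-SVP in the gas phase, in electronic energy, above the minimum at the reactant end of the path.

Now the method. I hold the geometries fixed and change what is evaluated on them. On the geometries optimised at B3LYP-D3(BJ)/def2-SVP, the saddle point's and those of the minima on both sides, the barrier in electronic energy above the reactant at its lowest located minimum in the gas phase comes to 30.1 kcal/mol at B3LYP-D3(BJ)/def2-SVP, 34.6 kcal/mol at M06-2X/6-311+G(d,p), 34.1 kcal/mol at M06-2X/def2-TZVP, 35.4 kcal/mol at ωB97X-D/def2-TZVP and 34.9 kcal/mol at ωB97M-V/def2-TZVP. I take the shifts one at a time, each against the method of the geometries. Going from B3LYP-D3(BJ)/def2-SVP to M06-2X/6-311+G(d,p)//B3LYP-D3(BJ)/def2-SVP, in electronic energy in the gas phase, raises the barrier, counted from the reactant at its lowest located minimum, by 4.5 kcal/mol. Next, going from B3LYP-D3(BJ)/def2-SVP to M06-2X/def2-TZVP//B3LYP-D3(BJ)/def2-SVP, in electronic energy in the gas phase, raises the barrier, counted from the reactant at its lowest located minimum, by 4.0 kcal/mol. Third, going from B3LYP-D3(BJ)/def2-SVP to ωB97X-D/def2-TZVP//B3LYP-D3(BJ)/def2-SVP, in electronic energy in the gas phase, raises the barrier, counted from the reactant at its lowest located minimum, by 5.3 kcal/mol.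

Where does the step lead? It ends at `C=C/N=C(\C)c1ccc(F)cc1`. The step has a reaction energy of -11.7 kcal/mol at B3LYP-D3(BJ)/def2-SVP in the gas phase, in electronic energy, between the minima at the two ends of the path. It also has a reaction energy of -5.7 kcal/mol at ωB97M-V/def2-TZVP//B3LYP-D3(BJ)/def2-SVP in the gas phase, in electronic energy, between the minima at the two ends of the path.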